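Look at the two molecules before you think about anything else. In `[CH2:5]=[N+:3]=[N-:1]`, C5 carries two hydrogens, N3 stands in the middle with a formal positive charge, and N1 is the end atom with a formal negative charge. In `CS(=O)(=O)/[N:8]=[CH:2]/C`, C2 carries a methyl group and one hydrogen, and N8 carries a methylsulfonyl group. What sits on the reacting atoms, then? Hydrogens alone on C5, a methyl group on C2, a sulfonyl group on N8, and nothing beyond N3 on N1.

Now put the two partners side by side: `[CH2:5]=[N+:3]=[N-:1].CS(=O)(=O)/[N:8]=[CH:2]/C>>CS(=O)(=O)[N:8]1[N:1]=[N:3][CH2:5][C@@H:2]1C`.

As drawn, from left to right, this step is a 1,3-dipolar cycloaddition of a diazo compound to an imine.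

Which bonds must form? Read the product. C5-C2 is a new bond, and N1-N8 is a new bond. The five atoms N8, N1, N3, C5 and C2 make up one ring. C2-N8 drops to a single bond. C5-N3 drops to a single bond.

What is open at this point? How high does the barrier stand? How far does that figure move when you change the level of theory on the same geometries? And how far does it move when you change the medium?

You need a convention before any number. Keep this one in mind: what follows is electronic energy at ωB97M-V/def2-TZVP on geometries from B3LYP-D3(BJ)/def2-SVP in the gas phase wherever nothing else is named, with each barrier counted from the separated molecules.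

How high, then? For this saddle point the calculation finds a barrier of 7.0 kcal/mol in electronic energy above the separated molecules at ωB97M-V/def2-TZVP//B3LYP-D3(BJ)/def2-SVP in the gas phase.

Now hold the geometries still and change the level. On the geometries optimised at B3LYP-D3(BJ)/def2-SVP, the saddle point's and those of the minima on both sides, the barrier in electronic energy above the separated molecules in the gas phase comes to 4.7 kcal/mol at B3LYP-D3(BJ)/def2-SVP, 7.9 kcal/mol at B3LYP-D3(BJ)/def2-TZVP, 4.8 kcal/mol at M06-2X/6-311+G(d,p), 3.6 kcal/mol at M06-2X/6-31G(d) and 7.0 kcal/mol at ωB97M-V/def2-TZVP.

Take the levels one at a time against the level of the geometries themselves. Going from B3LYP-D3(BJ)/def2-SVP to B3LYP-D3(BJ)/def2-TZVP//B3LYP-D3(BJ)/def2-SVP, in electronic energy in the gas phase, raises the barrier, counted from the separated molecules, by 3.2 kcal/mol. What about the next one? Going from B3LYP-D3(BJ)/def2-SVP to M06-2X/6-311+G(d,p)//B3LYP-D3(BJ)/def2-SVP, in electronic energy in the gas phase, moves the barrier, counted from the separated molecules, by 0.1 kcal/mol, which counts as about the same. And the third? Going from B3LYP-D3(BJ)/def2-SVP to M06-2X/6-31G(d)//B3LYP-D3(BJ)/def2-SVP, in electronic energy in the gas phase, lowers the barrier, counted from the separated molecules, by 1.1 kcal/mol.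

Now leave the level alone and turn to the medium. Going from the gas phase to a conductor-like polarizable continuum model of acetonitrile at B3LYP-D3(BJ)/def2-SVP, in electronic energy, moves the barrier, counted from the separated molecules, by 0.3 kcal/mol, which counts as about the same. And the next one? Going from the gas phase to the SMD (solvation model based on density) continuum model of acetonitrile at B3LYP-D3(BJ)/def2-SVP, in electronic energy, lowers the barrier, counted from the separated molecules, by 1.1 kcal/mol. What does the other solvent do? Going from the gas phase to a conductor-like polarizable continuum model of toluene at B3LYP-D3(BJ)/def2-SVP, in electronic energy, moves the barrier, counted from the separated molecules, by 0.1 kcal/mol, which counts as about the same. And the next one? Going from the gas phase to the SMD (solvation model based on density) continuum model of toluene at B3LYP-D3(BJ)/def2-SVP, in electronic energy, moves the barrier, counted from the separated molecules, by 0.5 kcal/mol, which counts as about the same.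

Where does the step lead? It leads to the ring `C[C@H]1CN=NN1S(C)(=O)=O`.

The step has a reaction energy of -19.2 kcal/mol in electronic energy between the minima at the two ends of the path at ωB97M-V/def2-TZVP//B3LYP-D3(BJ)/def2-SVP in the gas phase.

The path shows a reaction energy of -13.8 kcal/mol in electronic energy between the minima at the two ends of the path at B3LYP-D3(BJ)/def2-SVP in the gas phase.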